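`C[C:5]1(C)[O:3][CH:4]=[C:9]1c1ccccc1F>>C[C:5](C)=[C:9](c1ccccc1F)[CH:4]=[O:3]`

`CCC(=O)[C:9]1=[CH:4][O:3][C:5]1(C)C>>CCC(=O)[C:9]([CH:4]=[O:3])=[C:5](C)C`

Taken from left to right as drawn, the one reaction is a four-electron ring opening of a 2H-oxete and so is the other.

The 2-fluorophenyl member and the propanoyl member start from the same core, a four-membered ring holding one oxygen. Its atoms are O3, C4, C9 and C5, with a double bond between C4 and C9, a hydrogen on C4 and two methyl groups on C5. On the right-hand side of each reaction the ring is gone and an open chain stands in its place: C5 is joined to C9, and C9 to C4, which now ends in O3 as an aldehyde. The O3-C5 bond breaks. O3-C4 rises to a double bond, and so does C9-C5, while C4-C9 drops to a single bond. The right-hand side has no link between atoms that stand apart on the left-hand side.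

The one group that differs stands on C9. In the 2-fluorophenyl member it is a benzene ring joined to C9 through one ring carbon, with fluorine on the neighbouring ring carbon. In the propanoyl member it is a carbonyl carbon joined to C9, bearing its oxygen and an ethyl group. On both sides of both reactions the group is bonded directly to C9, an atom whose bonds change.

Right-hand side less left-hand side, taken between the reactant and the product, each at its lowest located minimum: that is either member's reaction energy; structures are not part of the comparison: reactants and products are the gas-phase ones in both media; the level B3LYP-D3(BJ)/def2-SVP and electronic energy are common to the four reaction energies; reaction energies are ranked with their signs, the more negative being the lower, and not ranked at 1.0 kcal/mol or less apart.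

The 2-fluorophenyl member has a reaction energy of -18.4 kcal/mol in the gas phase, the propanoyl member one of -16.0 kcal/mol; the two differ by 2.4 kcal/mol, with the 2-fluorophenyl member the lower.

In a conductor-like polarizable continuum model of toluene the 2-fluorophenyl member shows a reaction energy of -18.8 kcal/mol, the propanoyl member one of -16.5 kcal/mol, so that the 2-fluorophenyl member lies 2.3 kcal/mol lower.

On paper, the propanoyl member's reaction forwards and the 2-fluorophenyl member's backwards add up to an exchange, whose energy is the propanoyl member's reaction energy less the 2-fluorophenyl member's.

Between the gas phase and the conductor-like model of toluene the shifts in reaction energy are -0.4 kcal/mol for the 2-fluorophenyl member, -0.5 kcal/mol for the propanoyl member; that takes the difference from +2.4 kcal/mol to +2.3 kcal/mol: a change of 0.1 kcal/mol.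

The count for this class covers 368 pairs built from 264 reactions: signs aside, the median is 0.5 kcal/mol for a reaction energy's shift and 0.3 kcal/mol for a difference's change, and 0.6 kcal/mol bounds the change in eight pairs out of ten; of 303 pairs with a lower member in the gas phase, that member is still the lower in the conductor-like model of toluene in 295, the other one in none, and the call is too close in 8; that count includes this pair.

In the case of one more pair from this class, estimate the difference in the conductor-like model of toluene by the one in the gas phase; eight times out of ten the two lie within 0.6 kcal/mol; of the 303 ranked pairs the ranking survives in 295; one reaction energy alone shifts by 0.5 kcal/mol in the median, more than the 0.3 kcal/mol of a difference but short of double; whether the continuum model is right in itself, these counts do not say.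

For this pair the rule is off by 0.1 kcal/mol, a miss within the 0.6 kcal/mol that covers eight pairs in ten; in the gas phase as in the conductor-like model of toluene, the lower reaction energy belongs to the 2-fluorophenyl member.

How often such an estimate holds was counted on some computed cases of the class; for further cases it may hold less often.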